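`CC(C)[C@H:4]([CH:6]=[CH2:3])[N+:5](C)(C)[O-:9]>>CC(C)/[CH:4]=[CH:6]/[CH2:3][O:9][N:5](C)C`

`C[N+:5](C)([C@H:4](c1cc(F)cc(F)c1)[CH:6]=[CH2:3])[O-:9]>>C[N:5](C)[O:9][CH2:3]/[CH:6]=[CH:4]/c1cc(F)cc(F)c1`

The two reactions shown share their class: either one, taken from left to right as drawn, is a [2,3]-Meisenheimer rearrangement of an allylic amine oxide.

One change separates the two drawings: the group on C4, an isopropyl group in the isopropyl member and a 3,5-difluorophenyl group in the 3,5-difluorophenyl member. The rest I note once for both.

Left-hand side: an amine oxide. N5 carries a positive formal charge, O9 carries a negative formal charge and is bonded to N5 alone, and N5 is also bonded to C4. C4 is a stereocentre holding the varied group, one hydrogen and C6, and C6 is double-bonded to C3, a terminal methylene carbon.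

Right-hand side: a neutral molecule with no formal charges. O9 now has two neighbours, N5 and C3, and the chain runs from the dimethylamino nitrogen N5 through O9, C3 and C6 to C4. C4 is no longer a stereocentre; it is an alkene carbon, with the double bond drawn trans.

The C3-O9 bond is new on the right-hand side. The C4-N5 bond breaks. C3-C6 drops to a single bond, and C6-C4 rises to a double bond.

Note for later: the varied group sits directly on C4 on both sides, on an atom whose bonds change. The isopropyl group is attached through its branching carbon. The 3,5-difluorophenyl group is attached through a ring carbon, and its two fluorine atoms lie further off, each at a meta position of that ring.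

Right-hand side less left-hand side, taken between the reactant and the product, each at its lowest located minimum: that is either member's reaction energy; two reaction energies within 1.0 kcal/mol of each other are too close to call; otherwise the more negative one is named as the lower; neither the kind of energy nor the medium changes: each number is an electronic reaction energy in the gas phase; structures are not part of the comparison: reactants and products are those optimised at B3LYP-D3(BJ)/def2-SVP for both levels.

At B3LYP/def2-SVP, -22.7 kcal/mol is computed as the reaction energy of the isopropyl member, -23.7 kcal/mol as that of the 3,5-difluorophenyl member: too close to call, the difference being 1.0 kcal/mol.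

For the reaction energy at B3LYP-D3(BJ)/def2-SVP the calculation returns -17.4 kcal/mol for the isopropyl member and -18.6 kcal/mol for the 3,5-difluorophenyl member; the difference comes to 1.2 kcal/mol, and the lower value belongs to the 3,5-difluorophenyl member.

On paper, the 3,5-difluorophenyl member's reaction forwards and the isopropyl member's backwards add up to an exchange, whose energy is the 3,5-difluorophenyl member's reaction energy less the isopropyl member's.

Between B3LYP/def2-SVP and B3LYP-D3(BJ)/def2-SVP the shifts in reaction energy are +5.3 kcal/mol for the isopropyl member, +5.1 kcal/mol for the 3,5-difluorophenyl member; the difference was -1.0 kcal/mol and becomes -1.2 kcal/mol: a change of 0.2 kcal/mol.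

From 81 reactions of this class 128 pairs were formed and counted: one reaction energy shifts by 2.2 kcal/mol and a pair's difference by 0.6 kcal/mol (median sizes); in eight pairs out of ten the difference changes by 1.2 kcal/mol at most; of 86 pairs with a lower member at B3LYP/def2-SVP, that member is still the lower at B3LYP-D3(BJ)/def2-SVP in 72, the other one in none, and the call is too close in 14; this pair is one of the pairs counted for the class.

For a pair of the class that was not counted, the difference at B3LYP-D3(BJ)/def2-SVP can be put equal to the one at B3LYP/def2-SVP, a rule that is off by 1.2 kcal/mol or less eight times out of ten; the ranking is kept in 72 of 86 ranked pairs; for a single reaction energy the median shift is 2.2 kcal/mol: at least twice a difference's 0.6 kcal/mol; the accuracy of either level is not what these counts test.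

The rule, applied to this pair, misses by 0.2 kcal/mol, within the 1.2 kcal/mol allowed; no ranking can be given at B3LYP/def2-SVP; at B3LYP-D3(BJ)/def2-SVP the 3,5-difluorophenyl member is the lower.

How often such an estimate holds was counted on some computed cases of the class; for further cases it may hold less often.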